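`[H]/N=[CH:6]\[N:8](C)[CH:9](C)[NH2:7]`

Start with the ring of four reacting atoms at the saddle point, C6, N8, C9 and N7, which holds every bond that changes. The reaction as drawn is `[H]/N=[CH:6]\[N:8](C)[CH:9](C)[NH2:7]>>C/[N:8]=[CH:9]\C.[H]/N=[CH:6]\[NH2:7]`. The class of this step gathers steps that start from one molecule, drawn from a public data set and recomputed at one level, in each of which, as here, a carbon-nitrogen bond forms, two carbon-nitrogen bonds break and a carbon-nitrogen single bond becomes a double bond. Of a structure only the changing bonds, and which of them have an atom in common, decide on membership; 10 non-hydrogen atoms is the largest member's size.

What is the starting molecule? It is an open chain of seven non-hydrogen atoms, and every atom is drawn neutral. C6 carries one hydrogen and a double bond to an unlabelled nitrogen, which has a hydrogen of its own. A single bond joins C6 to N8. What does N8 bear? It has three carbon neighbours: C6, C9 and a methyl group. C9 carries a methyl group, a hydrogen and the amino nitrogen N7, which bears two hydrogens. Look at the two carbons, and you see that each stands between two nitrogens: C6 between the unlabelled nitrogen and N8, C9 between N8 and N7.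

Which bonds change? N7-C6 forms. N8-C6 breaks, and C9-N7 breaks. C9-N8 rises to a double bond.

What comes out? You get two molecules. One is an imine, with N8 now bearing a methyl group and C9 bearing a methyl group and a hydrogen. The other is an amidine, with N7 on C6 as its amino group.

Both barriers count from the minimum at the reactant end of the path, at B3LYP-D3(BJ)/def2-SVP, with geometries and harmonic frequencies of that level, as an ideal gas at 298.15 K and 1 atm; in this class one molecule passes through the saddle point. From electronic to Gibbs free energy a barrier adds three changes: zero-point energy, thermal enthalpy, and entropy times minus the temperature. This step's barrier: 72.4 kcal/mol in electronic energy, 70.1 kcal/mol in free energy; the correction is -2.3 kcal/mol. Four in five of 156 counted steps of the class show a correction from -3.6 kcal/mol to -0.6 kcal/mol, median -1.9 kcal/mol; this step's correction lies inside that range. Taking 1.9 kcal/mol off the electronic barrier of each of these steps gave the one in free energy to within 1.7 kcal/mol in at least four cases in five: the margin to keep. Here: 72.4 kcal/mol less 1.9 kcal/mol leaves 70.5 kcal/mol, against 70.1 kcal/mol computed: 0.4 kcal/mol apart, inside the margin.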